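Let us start with what stands on the board: `C[Si](C)(C)O/[C:4](=[CH:6]/[CH-:7][N+:1]#[C:10]C)[CH3:8]>>C[Si](C)(C)O[C:4](/[CH:6]=[CH:7]\[N:1]=[CH:10]\C)=[CH2:8]`. C4 carries the trimethylsilyloxy group and a methyl group, C8, and a double bond joins it to C6. C6 is bonded to C7, which bears the formal minus charge. C7 is bonded to N1, which bears the formal plus charge. N1 is triple-bonded to C10, and C10 carries the other methyl group. Counting along the chain C8, C4, C6, C7, N1, C10 gives six atoms, so the hydrogen H8 starts on the methyl carbon at one end of this chain, and its destination stands at the other end.

As drawn, from left to right, this step is a [1,6] shift of hydrogen from a methyl group, cis to the dipole on the far carbon of the vinyl group, to the nitrile carbon of a C-vinyl nitrile ylide, giving a 2-azatriene.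

Reading the two sides against each other, H8-C8 breaks and H8-C10 forms in the same step. C8-C4 rises to a double bond, C4-C6 drops to a single bond, C6-C7 rises to a double bond, and N1-C10 drops to a double bond. The right side of the drawing carries no formal charges.

Three questions are now open. How high is the saddle point of this transfer? What happens to that height as we go from one kind of energy to the next? And where does the step end?

Before we write any energy, we fix the convention: the level is ωB97M-V/def2-TZVP//B3LYP-D3(BJ)/def2-SVP in the gas phase, the energies are given in electronic energy and a barrier is counted from the minimum at the reactant end of the path, unless something else is named. We begin with the bare electronic energy, where the calculation gives a barrier of 12.9 kcal/mol at ωB97M-V/def2-TZVP//B3LYP-D3(BJ)/def2-SVP in the gas phase, in electronic energy, above the minimum at the reactant end of the path.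

Zero-point energy is the next term on the board. With it, we write a barrier of 10.6 kcal/mol at ωB97M-V/def2-TZVP//B3LYP-D3(BJ)/def2-SVP in the gas phase, in electronic energy with zero-point energy, above the minimum at the reactant end of the path.

The enthalpy of activation is the enthalpy of the saddle point minus the enthalpy of the reactant minimum, so it carries the zero-point and thermal terms along with the electronic energy. For this transfer, we write a barrier of 9.6 kcal/mol at ωB97M-V/def2-TZVP//B3LYP-D3(BJ)/def2-SVP in the gas phase, in enthalpy, above the minimum at the reactant end of the path.

Now we turn to free energy, starting with harmonic modes. Here the calculation has a barrier of 12.3 kcal/mol at ωB97M-V/def2-TZVP//B3LYP-D3(BJ)/def2-SVP in the gas phase, in free energy (harmonic, 1 atm), above the minimum at the reactant end of the path.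

The low modes are the next thing we treat differently. The treatment after Grimme brings a barrier of 11.9 kcal/mol at ωB97M-V/def2-TZVP//B3LYP-D3(BJ)/def2-SVP in the gas phase, in free energy (low modes after Grimme, 1 atm), above the minimum at the reactant end of the path.

That leaves the standard state, which we take through both treatments in turn. With harmonic modes, we have a barrier of 12.3 kcal/mol at ωB97M-V/def2-TZVP//B3LYP-D3(BJ)/def2-SVP in the gas phase, in free energy (harmonic, 1 M), above the minimum at the reactant end of the path. With the Grimme treatment, we have a barrier of 11.9 kcal/mol at ωB97M-V/def2-TZVP//B3LYP-D3(BJ)/def2-SVP in the gas phase, in free energy (low modes after Grimme, 1 M), above the minimum at the reactant end of the path.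

Now for where the step ends.

The functional of the geometries gives a -18.9 kcal/mol reaction energy at B3LYP-D3(BJ)/def2-SVP in the gas phase, in electronic energy, between the minima at the two ends of the path.

The single-point calculation gives a -25.0 kcal/mol reaction energy at ωB97M-V/def2-TZVP//B3LYP-D3(BJ)/def2-SVP in the gas phase, in electronic energy, between the minima at the two ends of the path.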